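`FC(F)(F)[C:2]#[N+:6][O-:9].C[C:4](C)=[CH:5]c1ncco1`

How high is the barrier of this step, and how far does the number differ from one level of theory to another?

Start with the ring of atoms in which the bonds change: at the saddle point, C2, N6, O9, C4 and C5 form a ring of five atoms, in this step: `FC(F)(F)[C:2]#[N+:6][O-:9].C[C:4](C)=[CH:5]c1ncco1>>C[C:4]1(C)[O:9][N:6]=[C:2](C(F)(F)F)[C@H:5]1c1ncco1`. As drawn, from left to right, this step is a 1,3-dipolar cycloaddition of a nitrile oxide to an alkene.

Now read the two sides slowly. In `[O-:9][N+:6]#[C:2]C(F)(F)F`, C2 carries the trifluoromethyl group and is joined to N6, and N6 is joined to O9, with a formal plus charge on N6 and a formal minus charge on O9. In `C[C:4](C)=[CH:5]c1ncco1`, C4 carries two methyl groups and C5 carries the oxazole ring. C2-C5 forms and O9-C4 forms, two new bonds. C5-C4 drops to a single bond, and C2-N6, drawn triple on the left, is drawn double on the right.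

The saddle point and the minima on both sides were optimised at B3LYP-D3(BJ)/def2-SVP, and every other level in this answer is a single point on those geometries. So there are three things to ask. What does each level give for the barrier? What does each give for the reaction energy? How far does each barrier stand from the one at the level of the geometry?

Unless something else is named, barriers are counted from the separated molecules and given in electronic energy, in the gas phase, at B3LYP-D3(BJ)/def2-SVP. For this saddle point the calculation gives a 7.2 kcal/mol barrier at B3LYP-D3(BJ)/def2-SVP in the gas phase, in electronic energy, above the separated molecules. The single points begin with an 8.2 kcal/mol barrier at PBE0-D3(BJ)/def2-SVP//B3LYP-D3(BJ)/def2-SVP in the gas phase, in electronic energy, above the separated molecules. Next comes a 10.9 kcal/mol barrier at ωB97X-D/def2-SVP//B3LYP-D3(BJ)/def2-SVP in the gas phase, in electronic energy, above the separated molecules. The same functional name on the other basis set gives a 14.9 kcal/mol barrier at ωB97X-D/def2-TZVP//B3LYP-D3(BJ)/def2-SVP in the gas phase, in electronic energy, above the separated molecules. Staying on that basis set, the following single point brings an 11.8 kcal/mol barrier at ωB97M-V/def2-TZVP//B3LYP-D3(BJ)/def2-SVP in the gas phase, in electronic energy, above the separated molecules. The final one brings a 15.1 kcal/mol barrier at M06-2X/def2-TZVP//B3LYP-D3(BJ)/def2-SVP in the gas phase, in electronic energy, above the separated molecules.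

Now the other end of the path, the product. The level of the geometry places it at a reaction energy of -46.0 kcal/mol at B3LYP-D3(BJ)/def2-SVP in the gas phase, in electronic energy, between the separate, relaxed molecules of the two sides. Taking the single points in the same order, we start with a reaction energy of -52.1 kcal/mol at PBE0-D3(BJ)/def2-SVP//B3LYP-D3(BJ)/def2-SVP in the gas phase, in electronic energy, between the separate, relaxed molecules of the two sides. The second one gives a reaction energy of -53.9 kcal/mol at ωB97X-D/def2-SVP//B3LYP-D3(BJ)/def2-SVP in the gas phase, in electronic energy, between the separate, relaxed molecules of the two sides. The third one gives a reaction energy of -48.8 kcal/mol at ωB97X-D/def2-TZVP//B3LYP-D3(BJ)/def2-SVP in the gas phase, in electronic energy, between the separate, relaxed molecules of the two sides. The fourth stands at a reaction energy of -55.2 kcal/mol at ωB97M-V/def2-TZVP//B3LYP-D3(BJ)/def2-SVP in the gas phase, in electronic energy, between the separate, relaxed molecules of the two sides. The fifth stands at a reaction energy of -50.8 kcal/mol at M06-2X/def2-TZVP//B3LYP-D3(BJ)/def2-SVP in the gas phase, in electronic energy, between the separate, relaxed molecules of the two sides.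

That leaves the third question, and we go through the barriers once again, level by level. For the first single point, with B3LYP-D3(BJ)/def2-SVP as the reference, PBE0-D3(BJ)/def2-SVP//B3LYP-D3(BJ)/def2-SVP moves the barrier, counted from the separated molecules, by no more than 1.0 kcal/mol, in electronic energy in the gas phase: the two values count as about the same. For the second, with B3LYP-D3(BJ)/def2-SVP as the reference, ωB97X-D/def2-SVP//B3LYP-D3(BJ)/def2-SVP gives a barrier, counted from the separated molecules, that is 3.7 kcal/mol higher, in electronic energy in the gas phase. For the third, with B3LYP-D3(BJ)/def2-SVP as the reference, ωB97X-D/def2-TZVP//B3LYP-D3(BJ)/def2-SVP gives a barrier, counted from the separated molecules, that is 7.7 kcal/mol higher, in electronic energy in the gas phase. For the fourth, with B3LYP-D3(BJ)/def2-SVP as the reference, ωB97M-V/def2-TZVP//B3LYP-D3(BJ)/def2-SVP gives a barrier, counted from the separated molecules, that is 4.6 kcal/mol higher, in electronic energy in the gas phase. For the fifth, with B3LYP-D3(BJ)/def2-SVP as the reference, M06-2X/def2-TZVP//B3LYP-D3(BJ)/def2-SVP gives a barrier, counted from the separated molecules, that is 7.9 kcal/mol higher, in electronic energy in the gas phase.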